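`CC(C)[N+:4]([BH-:5](C)C)=[CH2:8]`

Nitrogen N4 in this adduct carries an isopropyl group and is joined by a double bond to a methylene end, C8. Its third neighbour is boron B5, which holds two methyl groups and one hydrogen, H5. As drawn, N4 bears the plus charge and B5 the minus charge.

The reaction as drawn is `CC(C)[N+:4]([BH-:5](C)C)=[CH2:8]>>CC(C)[N:4]([B:5](C)C)[CH3:8]`.

Compare the two sides. H5 has left B5 and sits on C8, so C8 is now a methyl group on N4. H5-C8 is the new bond, B5-H5 breaks, and C8-N4 drops to a single bond. B5 and C8 are both bonded to N4, so H5 has to cross from one neighbour of N4 to the other. The isopropyl group and the two methyl groups on boron are bystanders: no bond to them changes. Both sides contain the same atoms, and the formal charges of the left side are gone on the right.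

The step drawn here, read from left to right, is a hydride shift from boron to carbon in the Lewis adduct of a borane and an imine. The step starts from the Lewis adduct of the borane and the imine, and the B-N bond stays; the saddle point and the path are computed here for that adduct alone, in the gas phase.

A chemist planning around this step wants two answers. One is the price of the move; the other is where along the path the top sits.

Unless something else is named, an energy here is an electronic energy at B3LYP-D3(BJ)/def2-SVP in the gas phase and a barrier is counted from the minimum at the reactant end of the path. The bond orders are of Wiberg's kind, in the IAO basis.

How much does it cost to carry H5 across from B5 to C8? The calculation puts the cost at a 28.7 kcal/mol barrier above the minimum at the reactant end of the path, in electronic energy at B3LYP-D3(BJ)/def2-SVP in the gas phase. Beside it stands a 28.0 kcal/mol barrier above the minimum at the reactant end of the path, in electronic energy at ωB97M-V/def2-TZVP//B3LYP-D3(BJ)/def2-SVP in the gas phase.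

And where along the path does the transition state lie? The transition state is reached at 25% of the stretch of the path in which the bonds change. Judged by the bonds themselves, the two forming and breaking bonds have made 17% of their change in bond order at the transition state, on average: by that measure (under 40% early, over 60% late) it is early; where it lies on the way, in per cent of the stretch, is another measure. To see where the atoms stand, look at H5 between C8 and B5: 25% into the stretch of the path in which the bonds change, the electronic energy at B3LYP-D3(BJ)/def2-SVP in the gas phase stands at 28.7 kcal/mol above the minimum at the reactant end of the path; H5-C8 is 1.88 Å long (bond order 0.12), B5-H5 is 1.28 Å long (0.74).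

Then look again at H5-C8 and B5-H5: 74% into that stretch the energy stands at 8.0 kcal/mol; H5-C8 is 1.16 Å long (bond order 0.76), B5-H5 is 1.68 Å long (0.14).

The point at 74% of that stretch is not the path's end: its energy stands 42.2 kcal/mol above the minimum at the product end of the path. The calculation gives the step as a whole a -34.2 kcal/mol reaction energy between the minima at the two ends of the path, in electronic energy at B3LYP-D3(BJ)/def2-SVP in the gas phase.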